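The groups on the reacting atoms can be read straight from the drawn reaction: `C[C:2](=[CH2:5])[CH2:4][S@:7](C)=[N:3]C(=O)c1cccc(Cl)c1>>C[C:2]([CH2:5][N:3](C(=O)c1cccc(Cl)c1)[S:7]C)=[CH2:4]`.

As drawn, from left to right, this step is a [2,3] rearrangement of an allyl sulfilimine to an N-allyl sulfenamide.

What does the reactant carry at its reacting atoms? S7 bears a methyl group and C4, and it is drawn with a double link to N3. N3 bears a benzoyl group, whose benzene ring has a chlorine at the meta position. C4 is a methylene that joins S7 to C2. C2 bears a methyl group and is drawn with a double bond to C5, a terminal methylene with nothing on it beyond its two hydrogens.

Which bonds change between these atoms? The reactant has an open chain that runs from N3 through S7, C4 and C2 to C5, and C5-N3 forms between the two ends of that chain. C4-S7 breaks. C2-C4 rises to a double bond, and C5-C2 drops to a single bond. The sulfur-nitrogen link, drawn double in the reactant, is drawn single in the product.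

What does the product carry at the same atoms? N3 has three partners: the carbonyl carbon, C5 and S7. S7 has two partners, N3 and its methyl group, and the stereo mark it has in the reactant has no counterpart in the product. C4 is the terminal methylene of the new double bond, and C5 is a methylene between C2 and N3.

The zero of every barrier is the reactant at its lowest located minimum; all barriers rest on electronic energies from B3LYP-D3(BJ)/def2-SVP; every structure stays as optimised in the gas phase; a solvent model changes the energy alone.

This step has a barrier of 17.7 kcal/mol in a conductor-like polarizable continuum model of acetonitrile and one of 17.1 kcal/mol in the SMD (solvation model based on density) continuum model of acetonitrile: a change of -0.6 kcal/mol.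

Taking the 43 counted steps of the class together, the median shift of the barrier is -0.7 kcal/mol; eight of ten lie between -0.8 kcal/mol and -0.4 kcal/mol; this step belongs to those counted and lies within that span.

Where a further step of this class comes in, the estimate of the barrier in the SMD model of acetonitrile is the value in the conductor-like model of acetonitrile less 0.7 kcal/mol; that estimate has a margin of 0.3 kcal/mol, the farthest that the span runs from its median; the margin tells how well the one model's barrier can stand in for the other's, nothing on either model's accuracy.

On the present step 17.7 kcal/mol less 0.7 kcal/mol comes out at 17.0 kcal/mol; computed in the SMD model of acetonitrile, the barrier is 17.1 kcal/mol, a distance of 0.1 kcal/mol, inside the margin; had nothing been taken off, 0.6 kcal/mol would lie between the two. On the same geometries the more reliable ωB97M-V/def2-TZVP puts this step's gas-phase barrier 11.4 kcal/mol higher than B3LYP-D3(BJ)/def2-SVP does.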